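`[CH:9]#[N+:6][CH2-:4].CC(=O)N(C)[C:7](C)=[CH2:2]`

Two bonds have to be made: C9-C7 forms and C4-C2 forms. Nothing is marked as breaking. I start from that and look at the two molecules.

One is `[CH:9]#[N+:6][CH2-:4]`. It is a chain of three heavy atoms, C9, N6 and C4, with a formal plus on N6 and a formal minus on C4. The other is `CC(=O)N(C)[C:7](C)=[CH2:2]`. Its alkene is C7-C2. C7 carries a methyl group and the amide nitrogen. C2 is a bare methylene end.

Now I join them. C9 goes to the substituted carbon C7. C4 goes to the methylene carbon C2. The alkene bond C7-C2 drops to a single bond, and the triple bond C9-N6 drops to a double bond. The chain C9, N6, C4 closes onto C2 and C7, so the product `CC(=O)N(C)[C@:7]1(C)[CH:9]=[N:6][CH2:4][CH2:2]1` is a ring of five atoms. In it C7 has four different neighbours and becomes a stereocentre. The formal charges are gone in the drawn product.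

That is the step. Now I need an energy, and an energy needs a convention. I fix it once: what follows is electronic energy at B3LYP-D3(BJ)/def2-SVP in the gas phase wherever nothing else is named, with each barrier counted from the separated molecules. The saddle point and the minima on both sides were optimised there, and every other level is a single point on those geometries.

How high is the saddle point above the two free molecules? The optimising level itself yields a 7.8 kcal/mol barrier in electronic energy above the separated molecules at B3LYP-D3(BJ)/def2-SVP in the gas phase. What does closing the ring give back? I find a reaction energy in electronic energy between the separate, relaxed molecules of the two sides at B3LYP-D3(BJ)/def2-SVP in the gas phase that comes to -64.3 kcal/mol.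

What does the same functional say once the dispersion term is taken out? On the same geometries the calculation has a 15.1 kcal/mol barrier in electronic energy above the separated molecules at B3LYP/def2-SVP//B3LYP-D3(BJ)/def2-SVP in the gas phase. Put as a shift, at B3LYP-D3(BJ)/def2-SVP, in electronic energy, the D3(BJ) dispersion term lowers the barrier, counted from the separated molecules, by 7.3 kcal/mol.

Next I keep the dispersion term and exchange the basis set. That yields a 6.0 kcal/mol barrier in electronic energy above the separated molecules at B3LYP-D3(BJ)/6-31G(d)//B3LYP-D3(BJ)/def2-SVP in the gas phase. Against the geometry's own level, in electronic energy in the gas phase, the change from B3LYP-D3(BJ)/def2-SVP to B3LYP-D3(BJ)/6-31G(d)//B3LYP-D3(BJ)/def2-SVP lowers the barrier, counted from the separated molecules, by 1.8 kcal/mol.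

I stay with that second basis set and go to another functional. Here I get a 7.5 kcal/mol barrier in electronic energy above the separated molecules at M06-2X/6-31G(d)//B3LYP-D3(BJ)/def2-SVP in the gas phase. As a shift, in electronic energy in the gas phase, the change from B3LYP-D3(BJ)/def2-SVP to M06-2X/6-31G(d)//B3LYP-D3(BJ)/def2-SVP moves the barrier, counted from the separated molecules, by 0.3 kcal/mol, which counts as about the same.

Two levels remain, each with its own basis set. One of them has an 8.2 kcal/mol barrier in electronic energy above the separated molecules at PBE0-D3(BJ)/def2-TZVP//B3LYP-D3(BJ)/def2-SVP in the gas phase. For this level, in electronic energy in the gas phase, the change from B3LYP-D3(BJ)/def2-SVP to PBE0-D3(BJ)/def2-TZVP//B3LYP-D3(BJ)/def2-SVP moves the barrier, counted from the separated molecules, by 0.3 kcal/mol, which counts as about the same.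

The remaining level has a 10.8 kcal/mol barrier in electronic energy above the separated molecules at ωB97X-D/6-311+G(d,p)//B3LYP-D3(BJ)/def2-SVP in the gas phase. For it, in electronic energy in the gas phase, the change from B3LYP-D3(BJ)/def2-SVP to ωB97X-D/6-311+G(d,p)//B3LYP-D3(BJ)/def2-SVP raises the barrier, counted from the separated molecules, by 3.0 kcal/mol.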